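`C[N+:9](=[CH2:5])[N-:3]C(=O)C(F)(F)F.Clc1cccc([C:7]#[CH:2])c1`

Notes to self, reading the drawing first. In the first molecule N9 carries a methyl group and a formal positive charge, and it is double-bonded to the methylene carbon C5. N3, next to it, bears a formal negative charge and the trifluoroacetyl group. In the alkyne C7 carries the meta-chlorophenyl ring, and C2 is the terminal carbon with its hydrogen.

The reaction as drawn: `C[N+:9](=[CH2:5])[N-:3]C(=O)C(F)(F)F.Clc1cccc([C:7]#[CH:2])c1>>C[N:9]1[CH2:5][C:7](c2cccc(Cl)c2)=[CH:2][N:3]1C(=O)C(F)(F)F`

The step drawn here, read from left to right, is a 1,3-dipolar cycloaddition of an azomethine imine to an alkyne.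

Reading the two sides against each other: C5-C7 forms, N3-C2 forms, and C5-N9 drops to a single bond. The product holds a five-membered ring, with the methyl group and the trifluoroacetyl group on its two adjacent nitrogens.

The forecaster reasoned that the trifluoroacetyl group would dampen the nucleophilicity of the dipole. The forecaster thought the aryl group would stabilise developing charge at C7. For the end of the step, the forecaster expected a downhill reaction. The forecaster reasoned that two new sigma bonds and a ring double bond would replace the triple bond and the pi system of the dipole. The forecaster argued that conjugation of the new double bond with the aryl ring and the acylated nitrogen would add stabilisation. Loss of the charge separation in the dipole should release further energy.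

Now the height of the saddle point. Energies are given in electronic energy at ωB97M-V/def2-TZVP//B3LYP-D3(BJ)/def2-SVP in the gas phase and a barrier is counted from the separated molecules, unless something else is named. The calculation arrives at a 12.7 kcal/mol barrier in electronic energy above the separated molecules at ωB97M-V/def2-TZVP//B3LYP-D3(BJ)/def2-SVP in the gas phase. The blind forecast of 17.0 kcal/mol for the barrier in electronic energy above the separated molecules at ωB97M-V/def2-TZVP//B3LYP-D3(BJ)/def2-SVP in the gas phase came out 4.3 kcal/mol too high.

Next, the kinds of energy, one at a time. Zero-point energy brings a 13.4 kcal/mol barrier in electronic energy with zero-point energy above the separated molecules at ωB97M-V/def2-TZVP//B3LYP-D3(BJ)/def2-SVP in the gas phase. Enthalpy gives a 13.3 kcal/mol barrier in enthalpy above the separated molecules at ωB97M-V/def2-TZVP//B3LYP-D3(BJ)/def2-SVP in the gas phase.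

The activation quantity that enters the rate is the gap between the transition state and the chosen starting point at a given temperature and standard state.

The harmonic treatment gives a 25.8 kcal/mol barrier in free energy (harmonic, 1 atm) above the separated molecules at ωB97M-V/def2-TZVP//B3LYP-D3(BJ)/def2-SVP in the gas phase. Treating the low modes after Grimme gives a 27.5 kcal/mol barrier in free energy (low modes after Grimme, 1 atm) above the separated molecules at ωB97M-V/def2-TZVP//B3LYP-D3(BJ)/def2-SVP in the gas phase. Then the standard state changes. The harmonic count now stands at a 23.9 kcal/mol barrier in free energy (harmonic, 1 M) above the separated molecules at ωB97M-V/def2-TZVP//B3LYP-D3(BJ)/def2-SVP in the gas phase. The Grimme count stands at a 25.6 kcal/mol barrier in free energy (low modes after Grimme, 1 M) above the separated molecules at ωB97M-V/def2-TZVP//B3LYP-D3(BJ)/def2-SVP in the gas phase.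

Then the zero of the count. The two partners also form a complex at the reactant end of the path, and that minimum is a starting point of its own. Counted from there, the calculation has a 15.0 kcal/mol barrier in electronic energy above the complex of the two partners at ωB97M-V/def2-TZVP//B3LYP-D3(BJ)/def2-SVP in the gas phase. The Grimme treatment from the same zero gives a 16.3 kcal/mol barrier in free energy (low modes after Grimme, 1 atm) above the complex of the two partners at ωB97M-V/def2-TZVP//B3LYP-D3(BJ)/def2-SVP in the gas phase.

Last, where the step leads. The path ends with a -56.4 kcal/mol reaction energy in electronic energy between the minima at the two ends of the path at ωB97M-V/def2-TZVP//B3LYP-D3(BJ)/def2-SVP in the gas phase. The geometry method gives a -57.1 kcal/mol reaction energy in electronic energy between the minima at the two ends of the path at B3LYP-D3(BJ)/def2-SVP in the gas phase. The two sides show a -58.8 kcal/mol reaction energy in electronic energy between the separate, relaxed molecules of the two sides at ωB97M-V/def2-TZVP//B3LYP-D3(BJ)/def2-SVP in the gas phase. The blind forecast of -52.0 kcal/mol for the reaction energy in electronic energy between the separate, relaxed molecules of the two sides at ωB97M-V/def2-TZVP//B3LYP-D3(BJ)/def2-SVP in the gas phase came out 6.8 kcal/mol too high.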